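Start with what sits on and next to the reacting atoms in this reaction: `C[Si:3](C)(C)[O:5]/[CH:8]=[CH:6]\[C:2](C1OCCO1)=[O:1]>>C[Si:3](C)(C)[O:1]/[C:2](C1OCCO1)=[CH:6]\[CH:8]=[O:5]`. The step drawn here, read from left to right, is a 1,5-shift of a silyl group between the two oxygens of a silyl enol ether of a 1,3-dicarbonyl compound.

What is on silicon? Si3 carries three methyl groups, and its fourth bond runs to O5. O5 is bonded in turn to C8, a carbon with one hydrogen. C8 is double-bonded to C6, which also bears one hydrogen, and this double bond is drawn with O5 and C2 cis. And what is at the other end? C2 is a ketone carbon: it holds O1 by a double bond, is joined to C6, and carries a five-membered ring of three carbons and two oxygens. That ring is attached through its carbon between the two ring oxygens, and this carbon has one hydrogen. The chain O1, C2, C6, C8, O5 links the two oxygens, and Si3 stands at its O5 end in the reactant.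

Which bonds change? Silicon changes partner: O1-Si3 forms and O5-Si3 breaks. The three methyl groups stay on Si3. Along the chain, C2-C6 rises to a double bond, O1-C2 drops to a single bond, C6-C8 drops to a single bond, and C8-O5 rises to a double bond. Does the five-membered ring take part? None of its bonds is on that list, and it stays on C2.

What is new in the product? O1 now bears the silyl group, C2 is an enol ether carbon double-bonded to C6, with O1 and C8 cis, and C8 is an aldehyde carbon.

Gas phase, electronic energies, barriers from the reactant at its lowest located minimum; the geometries come from B3LYP-D3(BJ)/def2-SVP. The barrier of this step: 11.9 kcal/mol at B3LYP-D3(BJ)/def2-SVP; 13.8 kcal/mol at B3LYP-D3(BJ)/def2-TZVP; the move, +1.9 kcal/mol. That move has a median of +0.7 kcal/mol in its class (96 steps computed alike) and runs from +0.2 kcal/mol to +1.4 kcal/mol in eight of ten: this step lies over the upper end of that span. For a next step of this class computed alike: add the class's median to the barrier at B3LYP-D3(BJ)/def2-SVP and allow for 0.7 kcal/mol: in eight of ten or more of these steps the sum lay that near the barrier at B3LYP-D3(BJ)/def2-TZVP. This step's own sum, 12.6 kcal/mol, misses its barrier at B3LYP-D3(BJ)/def2-TZVP by 1.2 kcal/mol: more than the allowance; without the median added the miss is 1.9 kcal/mol; this step is one of the 96 steps counted.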